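Exam question: follow the step below from the reactant end of its path to the product end, and state where its transition state lies, how high its barrier stands and how its bonds change.

The step as drawn is `C[CH:1]([CH3:3])[S@+:7](C)[CH-:9]c1ccco1>>C[CH:1]=[CH2:3].C[S:7][CH2:9]c1ccco1`. At the reactant end stands `C[CH:1]([CH3:3])[S@+:7](C)[CH-:9]c1ccco1`, which carries a formal positive charge on S7 and a formal negative charge on the neighbouring C9. S7 holds three carbon substituents: a methyl group, C9 and C1. C9 bears one hydrogen and a five-membered ring with one oxygen atom in it. C1 bears one hydrogen, a methyl group and C3, and C3 is a second methyl carbon, one of whose hydrogens is named H3.

Comparing the two sides of the arrow, H3 leaves C3 and arrives at C9: H3-C3 breaks and H3-C9 forms. C1-S7 breaks as well, and C3-C1 rises to a double bond. The fragments are the alkene `[CH2:3]=[CH:1]C`, which holds C1 and C3, and the sulfide `C[S:7][CH2:9]c1ccco1`, which holds S7, C9 and H3. The step drawn here, read from left to right, is an alpha',beta elimination of a free sulfonium ylide over five centres, the ylide carbon taking the beta hydrogen, giving an alkene and a sulfide. Two of the drawn bonds break and one forms. Two of these three meet at H3, and the third joins C1 to S7.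

Along the path, what follows is electronic energy at B3LYP-D3(BJ)/def2-SVP in the gas phase, with each barrier counted from the minimum at the reactant end of the path, wherever nothing else is named. The bond orders are of Wiberg's kind, in the IAO basis.

Attention goes to H3 between C3 and C9, and to C1 and S7. 50% into the stretch of the path in which the bonds change, the electronic energy at B3LYP-D3(BJ)/def2-SVP in the gas phase stands at 10.4 kcal/mol above the minimum at the reactant end of the path; H3-C9 is 1.76 Å long (bond order 0.20), H3-C3 is 1.19 Å long (0.73), C1-S7 is 2.43 Å long (0.39).

Where does the transition state lie? The transition state lies at 54% of the stretch of the path in which the bonds change.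

How high does the barrier stand? In the calculation the climb comes out as a barrier of 10.6 kcal/mol above the minimum at the reactant end of the path, in electronic energy at B3LYP-D3(BJ)/def2-SVP in the gas phase. Beside it stands a barrier of 21.3 kcal/mol above the minimum at the reactant end of the path, in electronic energy at ωB97M-V/def2-TZVP//B3LYP-D3(BJ)/def2-SVP in the gas phase.

How far have the bond changes come at the transition state? Judged by how far the bond changes have come at the transition state, 37% on average (under 40% early, over 60% late), the transition state is early; the per cent of the stretch says where it lies on the way, which is another measure.

Do H3-C3 and H3-C9 change together or one after the other? Along the path H3-C3 and H3-C9 change together.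

At the transition state, how does C1-S7 stand beside the two bonds at H3? At the transition state, C1-S7 is further along than H3-C3, and C1-S7 is further along than H3-C9 at the transition state. The path has a single stage.

Then H3 and C9 come back into view, with C3 and S7 beside them. 100% into the stretch of the path in which the bonds change, the electronic energy at B3LYP-D3(BJ)/def2-SVP in the gas phase stands at 17.9 kcal/mol below the minimum at the reactant end of the path; H3-C9 is 1.11 Å long (bond order 0.89), H3-C3 is 2.09 Å long (0.04), C1-S7 is 2.81 Å long (0.05).

The path goes on beyond the point at 100% of that stretch: the energy there is still 9.1 kcal/mol above the minimum at the product end of the path. The calculation arrives at a -27.0 kcal/mol reaction energy between the minima at the two ends of the path, in electronic energy at B3LYP-D3(BJ)/def2-SVP in the gas phase.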